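Bonds to make and break, read off `C[C:6]1(C)[CH:9]=[CH:5][CH:3]=[CH:4][S:1]1>>C[C:6](C)=[CH:9]/[CH:5]=[CH:3]\[CH:4]=[S:1]`.

The step drawn here, read from left to right, is a six-electron ring opening of a 2H-thiopyran, in which the bond from sulfur to the saturated ring carbon breaks, to an open-chain thiocarbonyl compound with a cis middle double bond.

The six-membered ring of the reactant runs S1, C4, C3, C5, C9, C6 and back to S1, with double bonds at C9-C5 and C3-C4. C6 is the saturated carbon and carries two methyl groups, while C9, C5, C3 and C4 carry one hydrogen each. S1 carries no substituent; its two ring bonds go to C4 and C6. S1-C6 breaks, and no new bond appears between atoms that were apart. C9-C5 drops to a single bond and C3-C4 drops to a single bond. S1-C4 rises to a double bond, C6-C9 rises to a double bond and C5-C3 rises to a double bond. In the product S1 is terminal, bonded to C4 alone, and C6 bears its two methyl groups beside the new double bond to C9.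

The geometries come from B3LYP-D3(BJ)/def2-SVP; the barriers, electronic energies in the gas phase, count from the reactant at its lowest located minimum. This step's barrier reads 22.6 kcal/mol at B3LYP-D3(BJ)/def2-SVP and 22.9 kcal/mol at B3LYP-D3(BJ)/def2-TZVP, a move by +0.3 kcal/mol. Among the 290 steps of its class computed alike the median move is +0.3 kcal/mol; between +0.1 kcal/mol and +0.7 kcal/mol lie eight of ten: this step lies inside that span. A small median move, +0.3 kcal/mol: the allowance is what to mind; the barrier at B3LYP-D3(BJ)/def2-TZVP of a next step computed alike is estimated by its barrier at B3LYP-D3(BJ)/def2-SVP with the class's median added, give or take 0.4 kcal/mol: the sum lay that near in eight of ten or more of the steps counted. With no median added, this step's two barriers, 22.6 kcal/mol and 22.9 kcal/mol, are 0.3 kcal/mol apart; after the median is added the sum, 22.9 kcal/mol, stands 0.0 kcal/mol away, within the allowance. This step is one of the 290 steps counted. On the same geometries the more reliable ωB97M-V/def2-TZVP gives this step a barrier of 30.9 kcal/mol.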